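How high is the barrier for this copper step? Here is the drawing, an aryl iodide and a copper complex going to a single copper species that holds both the aryl group and the iodine: `COc1ccc(/C=C2\CCC/C(=C\c3cccc[c:6]3[I:1])C2=O)cc1.[Cu:4]<-1([N:5]2C(=[O:2])CCC2)<-[NH](C)CC[NH:3]1C>>[Cu:4]<-1([c:6]2ccccc2/C=C2/C(=O)/C(CCC2)=C/c2ccc(cc2)OC)([N:5]2CCCC2=[O:2])(<-[NH:3](CC[NH]1C)C)[I:1]`.

Both geometries and energies were produced by OrbMol v2, which is a neural network potential. Take the organic partner first. Its core is a cyclohexanone with a benzylidene group on each carbon beside the carbonyl. One benzylidene ends in a methoxyphenyl ring, the other in a phenyl ring with iodine on C6, the ring carbon next to the one that carries the alkene.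

Then the metal. The ligands on Cu4 at the start include dimethylethylenediamine and a deprotonated pyrrolidinone. The diamine holds Cu4 through both of its nitrogens, each with a methyl group, and H3 sits on one of them. The pyrrolidinone holds Cu4 through N5, and O2 is its carbonyl oxygen. At the start the two molecules make up one complex; at the start the aryl halide lies beside the complex and is not bound to Cu4, so the barrier holds its whole approach.

In kind, the step is an oxidative addition of an aryl halide to a neutral copper complex. As the drawing has it, Cu4-C6 and Cu4-I1 form while C6-I1 breaks. This is a single step of the cycle, from a complex treated as formed. The complex was taken as a singlet throughout.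

The drawing leaves some questions open. How far does C6-I1 stretch on the way over? How does Cu4 hold C6 and I1 at each point? How far apart do H3 on the diamine and O2 on the pyrrolidinone sit along the way?

Start with the breaking bond. C6-I1 passes from 2.09 Å at the start to 2.35 Å at the saddle and to 2.87 Å at the end. Now the new bonds. Cu4-C6 runs from 2.08 Å at the saddle to 1.91 Å at the end, and Cu4-I1 is 2.57 Å at the saddle point and 2.51 Å at the end. The angle C6-Cu4-I1 moves from 60° in the transition structure to 80° at the end, and the angle N5-Cu4-C6 runs from 98° at the saddle point to 88° at the end. At the saddle point Cu4-N5 is 1.99 Å, at the end 1.98 Å. Last, the pair across the ligands. The distance H3···O2 runs from 2.0 Å through 1.9 Å at the transition state to 1.7 Å.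

On to the energies. OrbMol v2 approximates ωB97M-V/def2-TZVPD; a small network taught at that level on like steps corrected its electronic energies. The electronic energies hold no zero-point energy. Gas-phase electronic energy is meant, counted from the first minimum. The step climbs over a barrier that comes to 12.1 kcal/mol. The barrier is counted from a single arrangement and conformer of the partners, and a lower one is not ruled out. The end lies 7.8 kcal/mol above the start, and that end faces a barrier of 4.3 kcal/mol for the way back. One nitrogen of the chelating ligand is held only loosely by copper once this step has ended.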